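Look at the groups on the reacting atoms, and read them off this drawing: `Br/[CH:5]=[CH:8]/COC/[CH:2]=[CH:3]/[CH:4]=[CH2:9]>>Br[C@@H:5]1[CH2:9][CH:4]=[CH:3][C@@H:2]2COC[C@H:8]21`. The step drawn here, read from left to right, is an intramolecular Diels-Alder reaction. What do you find on C5? A bromine atom, and a double bond to C8. C8 carries the tether, which runs through a methylene group, an ether oxygen and another methylene group to C2. What lies beyond C2? A diene: C2 is double-bonded to C3, C3 is singly bonded to C4, and C4 is double-bonded to C9, a methylene end. The reactant is therefore one open chain with three double bonds, the diene at one end and the bromine-bearing double bond at the other. Which bonds are new on the product side? You have two: C9-C5 forms, and C2-C8 forms. And which are gone? The drawing shows no bond broken outright, but C9-C4, C3-C2 and C5-C8 each drop to a single bond, while C4-C3 rises to a double bond. What do you hold at the end? One molecule again, now with two fused rings: a six-membered ring of carbon atoms and a five-membered ring that holds the oxygen. C2 and C8 are the fusion atoms, and C5, C2 and C8 are drawn as stereocentres. In this class one molecule becomes another; the geometries, the harmonic frequencies and the energies all come from one level, B3LYP-D3(BJ)/def2-SVP in the gas phase; the two reaction energies told here are taken between the reactant and the product, each at its lowest located minimum, as the product side's energy less the reactant side's; 298.15 K, every species an ideal gas at 1 atm. The correction of this step is +7.4 kcal/mol: its reaction energy is -35.0 kcal/mol in electronic energy and -27.6 kcal/mol in free energy. Zero-point energy and thermal enthalpy give +2.3 kcal/mol of the correction, the entropy term +5.1 kcal/mol. Leaving the class aside and counting all 14,077 computed steps in which one molecule becomes another, none larger than 26 non-hydrogen atoms, the middle one of the corrections is 0.0 kcal/mol; four in five stay between -1.7 kcal/mol and +2.8 kcal/mol; where no class is known, nothing is added to the electronic reaction energy; keep a margin of 2.8 kcal/mol. Counting this class alone, 360 steps give a median correction of +7.5 kcal/mol, four in five between +6.3 kcal/mol and +9.1 kcal/mol; this step's own correction lies inside that range. On a further step of the class the estimate of the reaction energy in free energy is its electronic reaction energy plus 7.5 kcal/mol, give or take 1.6 kcal/mol, that range's farthest reach from its median; the two margins come from how far the corrections scatter; the error of the level itself is in neither. On this step the coarser rule adds nothing: -35.0 kcal/mol against -27.6 kcal/mol computed, 7.4 kcal/mol apart, outside the coarser rule's margin of 2.8 kcal/mol. By the class's rule the estimate is -35.0 kcal/mol plus 7.5 kcal/mol, or -27.5 kcal/mol: a gap of 0.1 kcal/mol to the computed -27.6 kcal/mol, inside that rule's margin of 1.6 kcal/mol; here the class's rule comes nearer.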